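`CN1CCN(c2c(C3CCC3)n[c:3]([NH:1][C:8](=[O:2])[c:9]3[cH:5]cc(-c4ccccc4)[o:6]3)[s:4]2)CC1`

A: The bond that moves here is C8-N1, the link between the carbonyl carbon and the amide nitrogen: `CN1CCN(c2c(C3CCC3)n[c:3]([NH:1][C:8](=[O:2])[c:9]3[cH:5]cc(-c4ccccc4)[o:6]3)[s:4]2)CC1`

B: No bond forms or breaks: this is a rotation about the carbon-nitrogen bond of an N-aryl amide.

A: Take the carbon end first. C8 carries the carbonyl oxygen O2 and, through C9, a furan ring with a phenyl group on its far side. The furan oxygen O6 is bonded to C9, and it sits beside the amide.

B: And the nitrogen end?

A: N1 carries the hydrogen H1 and, through C3, a thiazole ring. In that ring C3 is bonded to the sulfur S4 and to a ring nitrogen. Further round, the ring bears a cyclobutyl group and a methylpiperazine group.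

B: What supplied the shapes and energies?

A: OrbMol v2, a neural network potential, gave the structures and energies.

B: The drawing leaves several things open, then. Which atoms hold the side of O2 during the turn? How far does C8-N1 stretch? Does N1 stay flat among its three neighbours at the top?

A: The side of O2 is held by C3 before the turn and by H1 after the turn. The torsion angle O2-C8-N1-H1 is about 180° before the turn, 71° at the saddle point and about 10° after the turn. At the saddle point the dihedral angle O2-C8-N1-C3 comes to -62°; it is about 0° before the turn and about -170° after the turn. At the saddle point C3 and H1 straddle the carbonyl plane and lean toward O2. C8-N1 moves from 1.37 Å through 1.44 Å at the saddle point to 1.38 Å. At the saddle point the angle sum at N1 comes to about 340°; it is 360° before the turn and 360° after the turn. At the saddle point C8-C9 comes to 1.46 Å; it is 1.47 Å before the turn and 1.48 Å after the turn.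

B: What happens on the furan side, where H1 starts out beside O6?

A: H1···O6 moves from 2.3 Å through 3.3 Å at the saddle point to 3.8 Å. The twist about C8-C9 (zero when flat) goes from about 0° before the turn to about 0° at the saddle point and to about 25° after the turn.

B: Does the thiazole ring stay where it began?

A: C3-N1 turns as well on the way. The departure from flat about C3-N1 reads about 40° at the saddle point, against about 0° before the turn and about 65° after the turn.

B: What does the whole turn cost?

A: Gas-phase electronic energy is meant, and barriers count from the first minimum. The forward step crosses a 17.4 kcal/mol barrier. Only one starting conformer was followed. The second minimum sits 3.9 kcal/mol above the first. The profile gives 13.5 kcal/mol for the reverse step.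

B: Is this the only route over the top?

A: A second saddle point, with the pyramid at nitrogen inverted, was not sought.

B: And which level of theory stands behind the numbers?

A: The potential's model is ωB97M-V/def2-TZVPD.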